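The bonds to name in `COC(=O)OC[C@:8]1([F:4])[N:2]=[N:7]1>>COC(=O)OC[C:8][F:4].[N:2]#[N:7]` are C8-N2 and C8-N7, and both break. The step drawn here, read from left to right, is a loss of dinitrogen from a diazirine to a carbene. What is the reactant, then? It is a three-membered ring of C8, N2 and N7, with N2 and N7 joined by a double bond. C8 is the one carbon of that ring, and you count four neighbours on it: N2, N7, F4 and a methylene carbon. Where does the methylene lead? Through an oxygen to a carbonate, whose carbonyl carbon also bears a methoxy group. What do you get on the right? Two molecules. One is dinitrogen, in which N2 and N7 are drawn with a triple bond and have no other partner. The other is the carbene `COC(=O)OC[C:8][F:4]`, whose C8 has two neighbours, F4 and the methylene carbon. The geometries are those optimised in the gas phase, and a solvent model enters by single-point energies on them; a barrier is counted from the reactant at its lowest located minimum; all barriers rest on electronic energies from B3LYP-D3(BJ)/def2-SVP. The barrier of this step is 34.2 kcal/mol in a conductor-like polarizable continuum model of acetonitrile, 35.2 kcal/mol in the SMD (solvation model based on density) continuum model of acetonitrile; that makes a shift of +1.0 kcal/mol. Taking the 105 counted steps of the class together, the barrier shifts by a median of +0.6 kcal/mol, in eight of ten steps by +0.1 kcal/mol to +1.0 kcal/mol; this step belongs to those counted and lies at the upper edge of that span. When a further step of the class is taken up, the barrier in the conductor-like model of acetonitrile plus 0.6 kcal/mol serves as the estimate of the one in the SMD model of acetonitrile, plus or minus 0.5 kcal/mol, the farthest that the span runs from its median; the margin tells how well the one model's barrier can stand in for the other's, nothing on either model's accuracy; at 0.5 kcal/mol the margin is over half of the median's 0.6 kcal/mol: the rule says which way the barrier shifts rather than how far. With this step's own numbers the rule reads 34.2 kcal/mol plus 0.6 kcal/mol, or 34.8 kcal/mol, and the calculation in the SMD model of acetonitrile has 35.2 kcal/mol, a distance of 0.4 kcal/mol, inside the margin; without the 0.6 kcal/mol of the rule the gap is 1.0 kcal/mol.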